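`C[C:2](=[O:7])/[CH:8]=[CH:5]\[O:4][C:1](=O)c1ccco1>>C/[C:2]([O:7][C:1](=O)c1ccco1)=[CH:8]/[CH:5]=[O:4]`

`C[C:2](=[O:7])/[CH:8]=[CH:5]\[O:4][CH:1]=O>>C/[C:2]([O:7][CH:1]=O)=[CH:8]/[CH:5]=[O:4]`

Each of the two reactions drawn here, read from left to right, is a 1,5-shift of an acyl group between the two oxygens of an enol ester of a 1,3-dicarbonyl compound.

Both reactions start from the same backbone. C2 carries a methyl group and the ketone oxygen O7, and it is joined through C8 to C5; C8 and C5 are the two alkene carbons, each with one hydrogen. C5 also carries O4, the ester oxygen, and O4 is bound to the acyl carbon C1, which has its own carbonyl oxygen. In both reactions the new bond O7-C1 forms and O4-C1 breaks. C1 thus changes from one oxygen of the chain to the other. Along the chain, as drawn, C2-C8 rises to a double bond and C5-O4 rises to a double bond, while O7-C2 drops to a single bond and C8-C5 drops to a single bond.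

The one group that is changed stands directly on C1, an atom that gains one bond and loses another. In the 2-furyl member it is a furan ring, joined to C1 through the ring carbon next to the ring oxygen; in the hydrogen member it is a single hydrogen atom. Each product is again an enol ester, now with an aldehyde at C5 and the acyl group on O7.

One set of geometries, from B3LYP-D3(BJ)/def2-SVP, serves both kinds of energy, and the harmonic frequencies come from there too; the zero of both barriers is the reactant at its lowest located minimum; the barriers are given at B3LYP-D3(BJ)/def2-SVP, in the gas phase, all of them; two barriers that lie 1.0 kcal/mol or less apart count as too close to call; for the free energies every molecule counts as an ideal gas at 1 atm and 298.15 K.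

In electronic energy one finds a barrier of 19.6 kcal/mol for the 2-furyl member and of 14.5 kcal/mol for the hydrogen member; the hydrogen member's is the lower by 5.1 kcal/mol.

The 2-furyl member comes to a barrier of 19.6 kcal/mol in free energy, the hydrogen member to one of 15.0 kcal/mol: the hydrogen member has the lower barrier, by 4.6 kcal/mol.

Between electronic energy and free energy the two barriers move by 0.0 kcal/mol (the 2-furyl member) and +0.5 kcal/mol (the hydrogen member); the gap, the hydrogen member's barrier less the 2-furyl member's, goes from -5.1 kcal/mol to -4.6 kcal/mol: a move of 0.5 kcal/mol.

Among 311 counted pairs that 235 reactions of the class form, 0.6 kcal/mol is the median size of a barrier's move and 0.4 kcal/mol that of a gap's; eight of ten gaps move by 0.7 kcal/mol or less; of the 175 pairs whose gap is called in electronic energy, the order in free energy is the same in 148, the reverse in none and too close to call in 27; this pair is among those counted.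

Where a further pair of the class comes in, the gap in electronic energy stands for the gap in free energy, give or take 0.7 kcal/mol in eight cases of ten; the barriers themselves move somewhat further: 0.6 kcal/mol in the median against 0.4 kcal/mol, less than twice as far; what is counted is what the change of the kind of energy does to a pair's gap, not the error of the harmonic treatment.

This pair's gap moves by 0.5 kcal/mol, within the allowance of 0.7 kcal/mol; the order of the two holds, with the hydrogen member the lower in electronic energy as in free energy.

How often such an estimate holds was counted on some computed cases of the class; for further cases it may hold less often.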